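`COC(OC)[C:7](=[CH2:2])[CH2:5][B-:3](F)(F)[N+:4](C)=[CH2:9]`

A: The ring to watch is the ring of six reacting atoms at the saddle point, C2, C7, C5, B3, N4 and C9, in this step: `COC(OC)[C:7](=[CH2:2])[CH2:5][B-:3](F)(F)[N+:4](C)=[CH2:9]>>COC(OC)[C:7]([CH2:2][CH2:9][N:4](C)[B:3](F)F)=[CH2:5]`.

B: What do the drawn structures tell us about those atoms?

A: On the left, C5 is bonded to B3, which holds two fluorines and a formal minus charge. B3 is bonded to N4, which has a formal plus charge and a double bond to C9. C7 has a double bond to C2 and a single bond to C5.

B: And on the right?

A: C2-C9 forms and C5-B3 breaks. C7-C5 rises to a double bond, while C2-C7 and N4-C9 each drop to a single bond. Both formal charges are gone.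

A: As drawn, from left to right, this step is a transfer of the allyl group from boron to the imine carbon within the adduct of an allylborane with an imine, over a ring of six, giving an aminoborane.

B: Where was the geometry found?

A: The saddle point and the minima on both sides were optimised at B3LYP-D3(BJ)/def2-SVP, and every other level is a single point on those structures.

B: How high is the barrier, what is the reaction energy, and how far do the numbers differ from level to level?

A: Unless the sentence names something else, read every energy as electronic energy at B3LYP-D3(BJ)/def2-SVP in the gas phase and every barrier as measured from the reactant at its lowest located minimum. The geometry's own level gives a barrier that comes to 6.2 kcal/mol in electronic energy above the reactant at its lowest located minimum at B3LYP-D3(BJ)/def2-SVP in the gas phase. For the overall step, the calculation has a reaction energy that comes to -22.7 kcal/mol in electronic energy between the reactant and the product, each at its lowest located minimum at B3LYP-D3(BJ)/def2-SVP in the gas phase.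

B: Begin with the level that keeps the functional of the geometry and changes the basis set. What does it give?

A: That single point brings a barrier that comes to 5.1 kcal/mol in electronic energy above the reactant at its lowest located minimum at B3LYP-D3(BJ)/6-31G(d)//B3LYP-D3(BJ)/def2-SVP in the gas phase. For the overall step it brings a reaction energy that comes to -24.2 kcal/mol in electronic energy between the reactant and the product, each at its lowest located minimum at B3LYP-D3(BJ)/6-31G(d)//B3LYP-D3(BJ)/def2-SVP in the gas phase. With B3LYP-D3(BJ)/def2-SVP as the reference, B3LYP-D3(BJ)/6-31G(d)//B3LYP-D3(BJ)/def2-SVP gives a barrier, counted from the reactant at its lowest located minimum, that is 1.1 kcal/mol lower, in electronic energy in the gas phase.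

B: Now keep that basis set and change the functional. What stands there?

A: Here we have a barrier that comes to 6.6 kcal/mol in electronic energy above the reactant at its lowest located minimum at M06-2X/6-31G(d)//B3LYP-D3(BJ)/def2-SVP in the gas phase. The same single point yields a reaction energy that comes to -25.4 kcal/mol in electronic energy between the reactant and the product, each at its lowest located minimum at M06-2X/6-31G(d)//B3LYP-D3(BJ)/def2-SVP in the gas phase. With B3LYP-D3(BJ)/def2-SVP as the reference, M06-2X/6-31G(d)//B3LYP-D3(BJ)/def2-SVP moves the barrier, counted from the reactant at its lowest located minimum, by no more than 0.4 kcal/mol, in electronic energy in the gas phase: the two values count as about the same.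

B: And the level with another functional and another basis set?

A: On the same structures it brings a barrier that comes to 9.4 kcal/mol in electronic energy above the reactant at its lowest located minimum at ωB97M-V/def2-TZVP//B3LYP-D3(BJ)/def2-SVP in the gas phase. For the overall step, it yields a reaction energy that comes to -24.1 kcal/mol in electronic energy between the reactant and the product, each at its lowest located minimum at ωB97M-V/def2-TZVP//B3LYP-D3(BJ)/def2-SVP in the gas phase. With B3LYP-D3(BJ)/def2-SVP as the reference, ωB97M-V/def2-TZVP//B3LYP-D3(BJ)/def2-SVP gives a barrier, counted from the reactant at its lowest located minimum, that is 3.2 kcal/mol higher, in electronic energy in the gas phase.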